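Write the step down and ask what it has to do: `FC(F)(F)O[c:6]1nc[cH:2][n:3][n:1]1.CC(C)[C:7]#[CH:9]>>CC(C)[c:7]1[cH:2]cn[c:6](OC(F)(F)F)[cH:9]1.[N:3]#[N:1]`. Which bonds are at stake? You have to make C6-C9 and C2-C7, and you have to break C6-N1 and N3-C2. As drawn, from left to right, this step is a Diels-Alder reaction of a triazine or pyridazine with an alkyne in which dinitrogen leaves in the same kinetic step. From the saddle point the path followed at this level leads down to the aromatic ring and dinitrogen and passes the bicyclic adduct's geometry without stopping at a minimum.

What is the ring on the left? It is a triazine, a six-membered ring of three nitrogen atoms and three carbon atoms. N1 and N3 are bonded to each other, and the third nitrogen carries no label. C6 lies between N1 and that third nitrogen, and it carries the trifluoromethoxy group through its oxygen. C2 lies between N3 and the unlabelled ring carbon, and it carries a hydrogen. And the partner? It is a terminal alkyne, with a triple bond between C7 and C9. C7 carries the isopropyl group, and C9 carries a hydrogen.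

What do you find on the right? Two molecules. One is dinitrogen, N1 and N3 joined by a triple bond. The other is a pyridine, a six-membered ring of one nitrogen and five carbons. Go round it from that nitrogen, the unlabelled one of the triazine, and you meet C6, C9, C7, C2 and the unlabelled carbon. C7 and C9 are neighbours in this ring, and their triple bond is gone. C7, with the isopropyl group, is the ring atom opposite the nitrogen; C6, with the trifluoromethoxy group, is bonded to it.

A reaction energy is the difference between the separate, relaxed molecules of the two sides; electronic energies in the gas phase are used throughout; the geometries come from B3LYP-D3(BJ)/def2-SVP and stay the same at both levels. This step's reaction energy reads -101.5 kcal/mol at M06-2X/def2-TZVP and -102.7 kcal/mol at ωB97M-V/def2-TZVP: the reaction energy shifts by -1.2 kcal/mol. Within the class, over 296 counted steps, the median shift is -1.4 kcal/mol and eight of ten fall between -1.8 kcal/mol and -0.9 kcal/mol; this step, one of those counted, lies inside that span. On a further step of the class, the reaction energy at ωB97M-V/def2-TZVP is estimated as the one at M06-2X/def2-TZVP less 1.4 kcal/mol, give or take 0.5 kcal/mol, that span's farthest reach from its median; that margin is on the change of level alone. For this step the rule yields -101.5 kcal/mol less 1.4 kcal/mol, that is -102.9 kcal/mol, against -102.7 kcal/mol at ωB97M-V/def2-TZVP; the two values lie 0.2 kcal/mol apart, inside the margin; without the median shift the two values lie 1.2 kcal/mol apart.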